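Let us read the two partners as they are drawn before we ask anything of the calculation. The first is `C=CC[N+:2](=[CH2:7])[O-:5]`. Its nitrogen N2 carries a formal positive charge, is double-bonded to the methylene carbon C7, is bonded to the negatively charged oxygen O5, and bears an allyl group. The second partner is `C=CC[CH:6]=[CH2:3]`, where C3 is a terminal methylene carbon and C6, its neighbour across the double bond, carries an allyl group of its own. You will notice that each molecule has a further terminal alkene in its allyl arm; those stay as drawn on both sides of the arrow.

What does the product look like? It is `C=CC[N:2]1[CH2:7][CH2:3][C@H:6](CC=C)[O:5]1`, a five-membered ring that runs N2, C7, C3, C6, O5 and back to N2. Two bonds form, C7-C3 and O5-C6. In the drawing C7-N2 drops to a single bond, and C3-C6 drops to a single bond. The oxygen ends on the carbon that bears the allyl group, and C6 becomes a stereocentre. At the transition state the reacting atoms form a ring of five atoms, and the arrangement is endo.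

That leaves you with questions the drawing cannot settle. How high is the barrier? Where on the path does the transition state lie? How far apart are the ends of the two new bonds at the start of the stretch in which the bonds change, and how far have they closed once the top is passed?

Two conventions come before any number. On energies, unless something else is named, an energy here is an electronic energy at B3LYP-D3(BJ)/def2-SVP in the gas phase, and a barrier is counted from the complex of the two partners. On bonding, by bond order is meant the Wiberg bond order in the IAO basis.

Now walk the path from the reactant end, and keep your eye on the two gaps, carbon to carbon and oxygen to carbon. In the calculation, 2% into the stretch of the path in which the bonds change, the electronic energy at B3LYP-D3(BJ)/def2-SVP in the gas phase stands at 4.2 kcal/mol above the complex of the two partners; C7-C3 is 2.81 Å long (bond order 0.05), O5-C6 is 2.60 Å long (0.05).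

Where is the top? Along this same coordinate, the transition state comes at 49% of the stretch of the path in which the bonds change. Is that an early or a late one? By the computed bond orders, judged by how far the bond changes have come, the transition state is early. How high is it? The computed profile has a barrier of 12.9 kcal/mol in electronic energy above the complex of the two partners at B3LYP-D3(BJ)/def2-SVP in the gas phase. A single-point energy on the same geometry gives a barrier of 16.7 kcal/mol in electronic energy above the complex of the two partners at ωB97M-V/def2-TZVP//B3LYP-D3(BJ)/def2-SVP in the gas phase.

Does the path pause anywhere on its way? As for its shape, the path runs in one stage. And when does each new bond pass the midpoint of its change? For the carbon-carbon bond, C7-C3 reaches half of its change at 55% of the stretch of the path in which the bonds change. For the oxygen-carbon bond, O5-C6 reaches half of its change at 61% of that stretch.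

Now step beyond the top and look again at the same two distances and their bond orders, and at where the energy stands. On the product side of the saddle point, 74% into the stretch of the path in which the bonds change, the electronic energy at B3LYP-D3(BJ)/def2-SVP in the gas phase stands at 1.4 kcal/mol above the complex of the two partners; C7-C3 is 1.82 Å long (bond order 0.80), O5-C6 is 1.92 Å long (0.63).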